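`CC(C)c1cc(-c2noc(NC(=O)C3CC3)c2-c2ccc([CH2:1][N:2]3[CH2:3][CH2:7][CH:4]([N:8]4CCCC4)[CH2:5][CH2:6]3)cc2)c(O)cc1O`

Start at the isopropyl group on the benzene ring with two hydroxyl groups, and follow that ring across to the isoxazole. The isoxazole carries a cyclopropane amide on the carbon next to its ring oxygen, and a second benzene ring on the carbon beside that. Across this second ring, the methylene C1 leads to N2 of a piperidine, which runs N2-C3, C3-C7, C7-C4, C4-C5, C5-C6 and back to N2. C4 holds a pyrrolidine through N8. Those six ring atoms are the moving part. The step is a piperidine ring leaving its chair. In the chair, N8 on C4 is equatorial and C1 on N2 is axial, and from the chair the ring goes over to a twist-boat.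

The forecaster, with only the drawing and the motion in hand, began from the familiar profile of cyclohexane. Swapping a ring carbon for a nitrogen that carries no hydrogen to eclipse, and that pyramidalises easily, looked set to trim the torsional cost a little. The key was the start: with C1 axial on N2, gauche and syn-axial contacts make this a strained chair, lying above the one with the benzyl group equatorial. Leaving the chair swings that substituent outward and releases much of the strain, pulling both the barrier and the end point below those of the parent ring. The pyrrolidine, equatorial at the start, should stay pseudo-equatorial and add little. The aryl isoxazole framework was read as a spectator, its weak dispersion contacts with the ring offsetting a small part of the relief.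

Energies are electronic, for the gas phase, and a barrier counts from the starting minimum; a free energy is named as such. The neural network potential OrbMol v2 stands in for ωB97M-V/def2-TZVPD throughout; only one starting conformer was followed. The calculation gives a barrier of 11.0 kcal/mol in electronic energy and a barrier of 12.2 kcal/mol in free energy (298 K, Grimme's low modes). The forecast of 8.5 kcal/mol for the barrier was 2.5 kcal/mol too low. The second minimum sits 4.4 kcal/mol above the first in electronic energy. The forecast of 3.5 kcal/mol for end minus start was 0.9 kcal/mol too low. The free energy of the step comes to 4.9 kcal/mol. From the end minimum, the ring faces a return barrier of 6.6 kcal/mol in electronic energy. At the saddle point the ring's puckering amplitude comes to 0.55 Å; it is 0.56 Å in the chair and 0.77 Å in the twist-boat. The sum of the three bond angles at N2 goes from about 335° in the chair to 339° at the saddle point and to about 335° in the twist-boat. This is the first leg of a ring inversion; the way on to the other chair was not computed.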